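`CO[c:9]1[cH:7][cH:2]o[cH:3]1.C[N:4]=[O:8]`

The question is what happens to the barrier of the endo addition of nitrosomethane across a furan when the group on C9 changes from methoxy to cyano. In `CO[c:9]1[cH:7][cH:2]o[cH:3]1` the methoxy group sits on C9, a ring carbon bonded to C3 and C7, and `N#C[c:9]1[cH:7][cH:2]o[cH:3]1` carries the cyano group at that position. The partner in both reactions is `C[N:4]=[O:8]`. C2 and C3 are the two ring carbons bonded to the ring oxygen. Two bonds form, C2-N4 and C3-O8. C9 takes part in neither of them, but it stands next to C3, which does. C7-C9 rises to a double bond, while C2-C7, C9-C3 and N4-O8 each drop to a single bond. For the methoxy member the whole step reads `CO[c:9]1[cH:7][cH:2]o[cH:3]1.C[N:4]=[O:8]>>CO[C:9]1=[CH:7][C@H:2]2O[C@@H:3]1[O:8][N:4]2C`. At the transition state the reacting atoms form a ring of six atoms, in the endo arrangement.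

The forecaster reasoned that the barrier should depend on electron flow from the furan into the nitrogen-oxygen bond. It mistakenly took a methoxy group on C9 to push electron density toward C2 as well as C3, so that both forming bonds should benefit; in fact the group donates by resonance to C3 but not to C2. A cyano group on C9 should pull density out of the ring, and the furan should then donate less to the nitroso partner. It reasoned that a group on an inner carbon of the diene should have a limited effect. The forecaster expected the methoxy member to have the lower barrier, and it guessed a definite size for the gap.

Barriers are counted from the separated molecules; unless something else is named they are given in electronic energy, in the gas phase, at ωB97M-V/def2-TZVP//B3LYP-D3(BJ)/def2-SVP. The blind forecast that the methoxy member would have the lower barrier holds: the barrier in electronic energy above the separated molecules at ωB97M-V/def2-TZVP//B3LYP-D3(BJ)/def2-SVP in the gas phase for the methoxy member, 18.9 kcal/mol, is lower than that for the cyano member, 21.0 kcal/mol. On the size of the separation, the blind forecast of 3.0 kcal/mol for the gap by which the methoxy member would lie below the other, both barriers taken in electronic energy above the separated molecules at ωB97M-V/def2-TZVP//B3LYP-D3(BJ)/def2-SVP in the gas phase, came out 0.9 kcal/mol too large, which counts as a hit. In the calculation, the barrier in electronic energy above the separated molecules at ωB97M-V/def2-TZVP//B3LYP-D3(BJ)/def2-SVP in the gas phase of the cyano member lies 2.1 kcal/mol above that of the methoxy member.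

Now the two transition states. The bond orders are of Wiberg's kind, in the IAO basis, at B3LYP-D3(BJ)/def2-SVP. The bond to ask about is C3-O8, beside the changed group, and then C2-N4. Side by side, the two members are about the same in the C2-N4 distance, the C3-O8 distance, the mean share of their change in bond order that the two forming bonds have made and the synchronicity, all at the transition state. Within the methoxy member, C2-N4 is further along than C3-O8 at the transition state of the methoxy member. Turning to the other member, at the transition state of the cyano member, C3-O8 is less advanced than C2-N4. As for the place on the path, the transition state is central in both members.

The step ends at `COC1=C[C@H]2O[C@@H]1ON2C` for the methoxy member and at `CN1O[C@@H]2O[C@H]1C=C2C#N` for the cyano member. Between the two sides of each reaction, the reaction energy in electronic energy between the separate, relaxed molecules of the two sides at ωB97M-V/def2-TZVP//B3LYP-D3(BJ)/def2-SVP in the gas phase for the cyano member, -5.9 kcal/mol, is higher than that for the methoxy member, -12.7 kcal/mol. Finally, the barrier in electronic energy above the separated molecules at B3LYP-D3(BJ)/def2-SVP in the gas phase for the methoxy member, 14.0 kcal/mol, is lower than that for the cyano member, 15.6 kcal/mol.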